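Two bond changes make up `CC(C)CC[S@@H+:4][Si-:9](C)C>>CC(C)CC[S:4][SiH:9](C)C`: Si9-H4 forms and S4-H4 breaks. The step drawn here, read from left to right, is a shift of a hydrogen from sulfur to silicon in the Lewis adduct of a silylene with a single thiol molecule, the second half of the insertion into the S-H bond, computed in the gas phase.

I read the left side. S4 carries a formal plus charge and holds H4, the carbon chain and Si9. Si9 carries a formal minus charge and holds two methyl groups and S4. It has no hydrogen yet. On the right both formal charges are gone, and the former H4 is bonded to Si9. The drawing shows one molecule on each side. One atom changes its neighbour.

Now my questions. How high is the saddle point between these two ends? Does that height stay put when I change the kind of energy? From which point do I count it? Where does the step land? I take them in order.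

I fix my convention: unless something else is named, barriers are counted from the reactant at its lowest located minimum and given in electronic energy, in the gas phase, at ωB97M-V/def2-TZVP//B3LYP-D3(BJ)/def2-SVP. The saddle point has a 13.8 kcal/mol barrier at ωB97M-V/def2-TZVP//B3LYP-D3(BJ)/def2-SVP in the gas phase, in electronic energy, above the reactant at its lowest located minimum.

Now I go through the kinds of energy, one term at a time. Zero-point energy is the vibrational energy that a molecule keeps even in its lowest vibrational state. With that term in, I have an 11.7 kcal/mol barrier at ωB97M-V/def2-TZVP//B3LYP-D3(BJ)/def2-SVP in the gas phase, in electronic energy with zero-point energy, above the reactant at its lowest located minimum. Enthalpy is next, and I write down an 11.5 kcal/mol barrier at ωB97M-V/def2-TZVP//B3LYP-D3(BJ)/def2-SVP in the gas phase, in enthalpy, above the reactant at its lowest located minimum. Moving on to free energy, I reach an 11.2 kcal/mol barrier at ωB97M-V/def2-TZVP//B3LYP-D3(BJ)/def2-SVP in the gas phase, in free energy (harmonic, 1 atm), above the reactant at its lowest located minimum. The treatment of low modes comes next, and I note an 11.4 kcal/mol barrier at ωB97M-V/def2-TZVP//B3LYP-D3(BJ)/def2-SVP in the gas phase, in free energy (low modes after Grimme, 1 atm), above the reactant at its lowest located minimum.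

Now the standard state. I go back to the harmonic treatment and take an 11.2 kcal/mol barrier at ωB97M-V/def2-TZVP//B3LYP-D3(BJ)/def2-SVP in the gas phase, in free energy (harmonic, 1 M), above the reactant at its lowest located minimum. With the low modes treated again, I take an 11.4 kcal/mol barrier at ωB97M-V/def2-TZVP//B3LYP-D3(BJ)/def2-SVP in the gas phase, in free energy (low modes after Grimme, 1 M), above the reactant at its lowest located minimum.

I also want the corrections as shifts, on a second footing. The barrier, counted from the reactant at its lowest located minimum, falls by 2.1 kcal/mol when electronic energy with zero-point energy takes the place of electronic energy at B3LYP-D3(BJ)/def2-SVP in the gas phase. The barrier, counted from the reactant at its lowest located minimum, falls by 2.6 kcal/mol when free energy (harmonic, 1 atm) takes the place of electronic energy at B3LYP-D3(BJ)/def2-SVP in the gas phase.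

On to the starting point. So far I have kept the zero of my convention. The path also has a minimum at its reactant end, and that is a starting point of its own. Counted from there, the saddle point has a 12.7 kcal/mol barrier at ωB97M-V/def2-TZVP//B3LYP-D3(BJ)/def2-SVP in the gas phase, in electronic energy, above the minimum at the reactant end of the path.

Last question: where does the step lead? The step has a reaction energy of -54.8 kcal/mol at ωB97M-V/def2-TZVP//B3LYP-D3(BJ)/def2-SVP in the gas phase, in electronic energy, between the minima at the two ends of the path. The same two ends carry a reaction energy of -52.6 kcal/mol at B3LYP-D3(BJ)/def2-SVP in the gas phase, in electronic energy, between the minima at the two ends of the path.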